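I stand where the forecaster stood, with the drawing and nothing else. My eye lands on a five-membered ring on the left and two molecules on the right: `O=[c:6]1[o:7][c:1](-c2ccc(-c3ccco3)s2)[n:5][s:3]1>>O=[C:6]=[O:7].c1coc(-c2ccc([C:1]#[N+:5][S-:3])s2)c1`. As drawn, from left to right, this step is a loss of carbon dioxide from a 1,3,4-oxathiazol-2-one to a nitrile sulfide.

The forecaster pictured both ring bonds going in a single event. It assumed that no strong charge would develop on the way. I read the drawing once more. The ring holds C1, N5, S3, C6 and O7. C1 carries a thiophene, and that thiophene carries a furan. C6 is the carbonyl carbon. C1-O7 breaks, and S3-C6 breaks.

Now the height. The forecaster reasoned that the loss of a stable small molecule would set the barrier. The thiophene on C1 should donate a little into the positive character building on C1 and N5. That donation should keep the barrier in check.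

Now the two bonds. The forecaster thought of C1-O7 as the stronger and shorter of the pair. It reasoned that the growing triple bond between C1 and N5 would pay for that cleavage. The forecaster judged S3-C6 to be the longer and weaker bond, and it expected that bond to stretch further at the saddle point. The forecaster concluded that both bonds would be caught partway, with carbon dioxide only partly straightened. It concluded that the transition state would be central.

I turn to the calculation, where the level is B3LYP-D3(BJ)/def2-SVP in the gas phase and the energies are given in free energy (harmonic, 1 M), unless something else is named; a barrier is counted from the reactant at its lowest located minimum. How high is the climb? The ring has to pass a barrier in free energy (harmonic, 1 M) above the reactant at its lowest located minimum at B3LYP-D3(BJ)/def2-SVP in the gas phase that comes to 30.2 kcal/mol. The blind forecast of 32.0 kcal/mol for the barrier in free energy (harmonic, 1 M) above the reactant at its lowest located minimum at B3LYP-D3(BJ)/def2-SVP in the gas phase came out 1.8 kcal/mol too high, which counts as a hit. For the two sides of the step I note a reaction energy in free energy (harmonic, 1 M) between the separate, relaxed molecules of the two sides at B3LYP-D3(BJ)/def2-SVP in the gas phase that comes to 1.1 kcal/mol. The path has a single stage.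

I go to the ring itself. The path opens with C1-O7 at 1.37 Å at the reactant end of the path and reaches C1-O7 at 2.04 Å at the transition state. The forecast of 1.95 Å for C1-O7 came out 0.09 Å too short, which counts as a hit. I move to the sulfur side. There the optimised structures link S3-C6 at 1.79 Å at the reactant end of the path with S3-C6 at 2.18 Å at the transition state. The forecast of 2.30 Å for S3-C6 came out 0.12 Å too long, which counts as a hit. But the guess that S3-C6 would stretch further does not hold: it is still the longer bond, yet C1-O7 has lengthened more.

Now for the look of the saddle point, and here by bond order is meant the Wiberg bond order in the IAO basis, by charge the IAO charge. The bond order of S3-C6 at the transition state, 0.53, is larger than that of C1-O7, 0.27. Next come a C1-N5 bond order of 2.18 at the transition state and a C6-O7 bond order of 1.54. I check the sulfur atom as well. The computed path pairs a charge of 0.35 e on S3 at the reactant end of the path with a charge of 0.11 e on S3 at the transition state. The carbonyl carbon pairs a charge of 0.37 e on C6 at the reactant end of the path with a charge of 0.51 e on C6 at the transition state.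

How far has each breaking bond come? C1-O7 has covered 74% of the way to its product bond order, and S3-C6 has covered 49% of the way to its product bond order. Along the path S3-C6 lags behind C1-O7. On average the two breaking bonds stand at 61% of their change in bond order at the transition state. The blind forecast that the transition state would be central does not hold: the saddle point is late. On the same geometries the more reliable ωB97M-V/def2-TZVP puts this step's barrier 8.1 kcal/mol higher than B3LYP-D3(BJ)/def2-SVP does. ωB97M-V/def2-TZVP also gives this step a reaction energy of +9.9 kcal/mol in free energy, though it may overshoot there.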